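`Fc1cccc([C:2](/[CH:5]=[CH:7]\[CH3:6])=[O:4])c1`

The carbonyl carbon C2 of `[CH3:6]/[CH:7]=[CH:5]\[C:2](=[O:4])c1cccc(F)c1` carries the oxygen O4, a phenyl ring with fluorine meta to the point of attachment, and the alkene carbon C5. C5 bears one hydrogen and a double bond to C7; C7 bears one hydrogen and the methyl carbon C6, which stands cis to C2 across that double bond. H6 is one of the three hydrogens of that methyl group. The step is drawn as `Fc1cccc([C:2](/[CH:5]=[CH:7]\[CH3:6])=[O:4])c1>>Fc1cccc(/[C:2](=[CH:5]/[CH:7]=[CH2:6])[OH:4])c1`. The step drawn here, read from left to right, is a [1,5] sigmatropic shift of hydrogen from a methyl group, cis to the carbonyl group, to the oxygen of an enone or enal, giving a dienol. O4 and C6 stand at the two ends of a chain through C2, C5 and C7. The H6-C6 bond breaks and the H6-O4 bond forms, which moves H6 from carbon to oxygen. The C2-O4 bond drops to a single bond and the C7-C5 bond drops to a single bond; the C5-C2 bond rises to a double bond and the C6-C7 bond rises to a double bond. The product `[CH2:6]=[CH:7]/[CH:5]=[C:2](\[OH:4])c1cccc(F)c1` bears a hydroxyl group on C2, made of O4 and H6, and C6 is now a terminal methylene carbon. On geometries from B3LYP-D3(BJ)/def2-SVP throughout: electronic energies in the gas phase, with barriers from the reactant at its lowest located minimum. The barrier of this step: 27.3 kcal/mol at B3LYP-D3(BJ)/def2-SVP; 28.5 kcal/mol at B3LYP-D3(BJ)/def2-TZVP; the move, +1.2 kcal/mol. The median move among 225 steps of its class computed alike is +1.1 kcal/mol; eight of ten of those steps lie between +0.7 kcal/mol and +1.7 kcal/mol: this step lies inside that span. Take what B3LYP-D3(BJ)/def2-SVP gives for the barrier of a next step computed alike, add the class's median, and the result estimates the B3LYP-D3(BJ)/def2-TZVP barrier within an allowance of 0.6 kcal/mol: it held in eight of ten or more of these steps. The bare distance between this step's two barriers is 1.2 kcal/mol; counting the median in, the sum is 28.4 kcal/mol, the distance 0.1 kcal/mol: within the allowance. None of the 225 steps counted is this step.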